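`[Pd+:2]<-1(<-[N:6](=C(\C(=[N:4]1\c1c(cccc1C)C)C)C)/c1c(C)cccc1C)[CH2:3][CH2:1]c1c(n(c(Cl)n1)-c1ccc(Cl)cc1)-c1c(F)cc(cc1F)C`

A: Next to the metal sit C3, a methylene carbon, and the chelate nitrogens N4 and N6, each carrying a dimethylphenyl ring.

B: C3 leads on to C1, which carries H1 and an imidazole ring. That ring bears a chlorine, a chlorophenyl group on nitrogen and a difluoromethylphenyl group. Here is the step: `[Pd+:2]<-1(<-[N:6](=C(\C(=[N:4]1\c1c(cccc1C)C)C)C)/c1c(C)cccc1C)[CH2:3][CH2:1]c1c(n(c(Cl)n1)-c1ccc(Cl)cc1)-c1c(F)cc(cc1F)C>>[PdH+:2]<-1<-2(<-[N:4](=C(C)\C(C)=[N:6]2\c2c(C)cccc2C)/c2c(C)cccc2C)<-[CH:1](=[CH2:3]1)c1nc(Cl)n(-c2ccc(cc2)Cl)c1-c1c(F)cc(cc1F)C`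

A: What kind of step is it?

B: The change drawn is a beta-hydride elimination at cationic palladium.

A: What holds the metal at the start?

B: In the starting complex Pd2 holds a diaryl diimine. At the start H1 and C1 are held by Pd2 in an agostic contact that is not drawn. By the drawing, Pd2-H1 forms, and C1-H1 breaks; C1 joins Pd2 as part of the bound alkene. The complex bears one positive charge overall, and no counterion was included.

A: Where do the figures come from?

B: OrbMol v2 (a neural network potential) gave both geometries and energies.

A: And what did the forecaster think beforehand?

B: The forecaster saw the structures, the kind of step and a remark on the starting form, and no number. It reasoned that the agostic contact had already done much of the bond reorganisation, leaving H1 only to slide onto palladium while C1 and C3 became a side-on alkene, and it looked for a small barrier. It took the diimine for a weak, electron-accepting chelate that kept the metal electrophilic, and it judged that the aryl rings crowded the faces of the coordination plane while leaving the in-plane motion open. It thought the heteroaryl ring on C1 could support developing positive charge there, though its chlorine and aryl groups weakened that donation, and its bulk resisted the approach to palladium. It let these effects roughly cancel and settled near the usual low value for such cations. It placed the saddle fairly late, with the hydride alkene somewhat uphill of the agostic start, Pd2-H1 almost a full hydride bond and C1-H1 well beyond its agostic length.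

A: Start with the bond that breaks.

B: Before the step C1-H1 is 1.27 Å, at the saddle point 1.69 Å. On C1-H1 in the transition structure the forecaster gave 1.56 Å, which is 0.13 Å too short.

A: And the bond that forms?

B: At the transition state Pd2-H1 is 1.54 Å, after the step 1.51 Å. On Pd2-H1 in the transition state the forecaster said 1.60 Å, which is 0.06 Å too long.

A: What happens around the metal?

B: Pd2-C1 goes from 2.23 Å before the step to 2.21 Å in the transition structure. At the transition state Pd2-C3 comes to 2.08 Å; it is 2.00 Å before the step and 2.19 Å after the step. Pd2-N4 measures 2.13 Å at the saddle point, against 2.07 Å before the step and 2.19 Å after the step. Pd2-N6 passes from 2.13 Å before the step to 2.10 Å at the saddle and to 2.06 Å after the step. At the transition state C3-C1 reads 1.41 Å; it is 1.47 Å before the step and 1.37 Å after the step. At the transition state the angle C3-Pd2-N4 comes to 101°; it is 107° before the step and 96° after the step. At the start C3 stands across Pd2 from N6, at the end the former H1 from N4; rearranged forms were not examined.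

A: Which level stands behind the energies?

B: OrbMol v2 imitates ωB97M-V/def2-TZVPD; a small network taught at that level on similar steps corrected its electronic energies.

A: On what scale do they count?

B: The zero is the starting minimum, with gas-phase electronic energy. The step needs a climb of 1.9 kcal/mol to the saddle point. One initial conformer underlies the barrier.

A: And the forecaster's figure?

B: On the barrier the forecaster named 6.0 kcal/mol, which is 4.1 kcal/mol too high.

A: Where does the step end?

B: The end lies at 0.2 kcal/mol against the start, which counts as level. In one direction, forward or back, the barrier lies near the method's error.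

A: What stays outside these figures?

B: Zero-point energy is left out of the electronic energies, and a hydrogen moves in this step. The other steps of the cycle were not computed.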